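`C[c:3]1[n:2][n:4](C2CCCC2)[c:7](=O)[o:5]1`

Methyl on C3, cyclopentyl on N4, an exocyclic carbonyl oxygen on C7: those are the groups at the reacting atoms in `C[c:3]1[n:2][n:4](C2CCCC2)[c:7](=O)[o:5]1>>C[C:3]#[N+:2][N-:4]C1CCCC1.O=[C:7]=[O:5]`.

As drawn, from left to right, this step is a loss of carbon dioxide from a 1,3,4-oxadiazol-2(3H)-one to a nitrile imine.

Left side: `C[c:3]1[n:2][n:4](C2CCCC2)[c:7](=O)[o:5]1`, one neutral molecule, built on a five-membered ring of two nitrogens, two carbons and one oxygen. Right side: two separate molecules, the nitrile imine `C[C:3]#[N+:2][N-:4]C1CCCC1` and carbon dioxide `O=[C:7]=[O:5]`. Two bonds break, both in the ring: C3-O5 and N4-C7. Note for later: the drawing has no new bond between atoms that were apart on the left; every bond on the right joins a pair already bonded in the ring or in its substituents. What differs there is the drawn multiplicity. C7-O5 rises to a double bond, which gives C7 two double bonds to oxygen, and that unit is the carbon dioxide. C3-N2, the double bond of the ring in a Kekulé drawing, is a triple bond on the right. With N4-C7 gone, N4 has two bonds as drawn, and the nitrile imine is an open chain apart from its cyclopentyl group. The ring carries no formal charges on the left. On the right, N2 has a formal positive charge and N4 a formal negative charge, and these cancel across the molecule.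

Throughout this class one molecule becomes two; a single level serves throughout, B3LYP-D3(BJ)/def2-SVP in the gas phase, for geometries and harmonic frequencies too; both reaction energies are taken between the separate, relaxed molecules of the two sides, the reactant side's energy being taken off the product side's; each species counts as an ideal gas at 1 atm, 298.15 K. This step's reaction energy: 50.6 kcal/mol in electronic energy, 34.1 kcal/mol in free energy; the correction is -16.5 kcal/mol. By itself the entropy term is -13.7 kcal/mol: each of the two products has translation and rotation of its own, where the one reactant had a single share; the remaining -2.8 kcal/mol of the correction comes from zero-point energy and thermal enthalpy. Leaving the class aside and counting all 8,144 computed steps in which one molecule becomes two, none larger than 24 non-hydrogen atoms, the correction has a median of -15.1 kcal/mol, and four in five lie between -17.1 kcal/mol and -13.3 kcal/mol; a step of an unknown class can go by this: take 15.1 kcal/mol off its electronic reaction energy, give or take 2.0 kcal/mol. The margin is too narrow for some kinds of splitting, though, which take off about 18 kcal/mol. -16.4 kcal/mol is the median correction of 111 counted steps of this one class; four in five of them lie from -16.9 kcal/mol to -15.7 kcal/mol; this step's own correction lies inside that range. The class's rule gives a further step's reaction energy in free energy as its electronic reaction energy less 16.4 kcal/mol, give or take 0.7 kcal/mol (how far that range reaches from its median); it is the correction's spread that the margin measures: how accurate the reaction energy is at this level is another matter. The coarser rule, worked on this step, gives 35.5 kcal/mol where the calculation has 34.1 kcal/mol: 1.4 kcal/mol apart, inside the coarser rule's margin of 2.0 kcal/mol. With the class known, 50.6 kcal/mol less 16.4 kcal/mol comes to 34.2 kcal/mol, which leaves 0.1 kcal/mol to the computed 34.1 kcal/mol, inside the class's margin of 0.7 kcal/mol; of the two the class's rule lands nearer.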